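`C[N+:2](=[CH2:4])[N-:7]C(=O)C(F)(F)F.C1CC1[CH:5]=[CH2:3]>>C[N:2]1[CH2:4][C@H:5](C2CC2)[CH2:3][N:7]1C(=O)C(F)(F)F`

`C[N+:2](=[CH2:4])[N-:7]C(=O)C(F)(F)F.CNC(=O)[CH:5]=[CH2:3]>>CNC(=O)[C@H:5]1[CH2:4][N:2](C)[N:7](C(=O)C(F)(F)F)[CH2:3]1`

Taken from left to right as drawn, each of the two reactions is a 1,3-dipolar cycloaddition of an azomethine imine to an alkene.

One group is exchanged between the two reactions: the cyclopropyl member carries a cyclopropyl group on C5, and the methylcarbamoyl member carries a methylcarbamoyl group there, bound to C5 through its carbonyl carbon. The left-hand side of each reaction holds two separate molecules. One is the azomethine imine, the same in both members: N2 bears a methyl group, a double bond to the methylene carbon C4 and a single bond to N7, and N7 bears a trifluoroacetyl group. N2 has a formal positive charge and N7 a formal negative charge. The other molecule is the alkene, with a double bond between C5 and the terminal methylene carbon C3. The right-hand side holds one neutral molecule, a five-membered ring whose atoms run N2, C4, C5, C3, N7 and back to N2. Two bonds stand on the right-hand side that are absent on the left: C4-C5 and N7-C3. C4-N2 drops to a single bond, and C5-C3 drops to a single bond. On the left-hand side the changed group sits on C5 as an alkene carbon, on the right-hand side on C5 as a ring carbon. In each case it stands directly on an atom whose bonds change: C5 is an end of both C4-C5 and C5-C3.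

Lower means further towards the negative; at 1.0 kcal/mol or less apart, two reaction energies are too close to call; neither the level nor the medium changes: each number is a reaction energy at B3LYP-D3(BJ)/def2-SVP in the gas phase; neither kind of energy has structures of its own: structures and harmonic frequencies are those of B3LYP-D3(BJ)/def2-SVP; for both members the reaction energy is taken between the separate, relaxed molecules of the two sides, right-hand side less left-hand side; the conditions behind a free energy are an ideal gas at 1 atm for each molecule, and 298.15 K; two molecules end as one in both reactions: translation and rotation are given up for vibration, a loss of entropy that the free energy counts and the electronic energy does not.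

Taken in electronic energy, the reaction energy is -43.4 kcal/mol in the cyclopropyl member's case and -46.0 kcal/mol in the methylcarbamoyl member's; the methylcarbamoyl member's reaction energy is the lower of the two, by 2.6 kcal/mol.

In free energy the reaction energy of the cyclopropyl member is -24.1 kcal/mol and that of the methylcarbamoyl member -27.1 kcal/mol; the methylcarbamoyl member's reaction energy is the lower of the two, by 3.0 kcal/mol.

Subtracting the cyclopropyl member's reaction energy from the methylcarbamoyl member's gives the energy of a formal exchange: the methylcarbamoyl member's reaction forwards, the cyclopropyl member's backwards.

Between electronic energy and free energy the shifts in reaction energy are +19.3 kcal/mol for the cyclopropyl member, +18.9 kcal/mol for the methylcarbamoyl member; the difference reads -2.6 kcal/mol in electronic energy and -3.0 kcal/mol in free energy and so changes by 0.4 kcal/mol.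

For 288 counted pairs from 303 reactions of the class, a reaction energy shifts by 18.9 kcal/mol in the median, a difference by 0.5 kcal/mol (sizes only); eight in ten differences change by 0.9 kcal/mol at most; a lower member is named in electronic energy in 200 pairs; in free energy that member stays lower in 175, gives way in none, and the call is too close in 25; this pair is one of the pairs counted for the class.

For a pair of the class that was not counted, the difference in free energy can be put equal to the one in electronic energy, a rule that is off by 0.9 kcal/mol or less eight times out of ten; the lower member stays the lower in 175 of 200 pairs that can be ranked; a difference changes by 0.5 kcal/mol in the median, a reaction energy on its own shifts by 18.9 kcal/mol: at least twice as much; whether the harmonic treatment is right in itself, these counts do not say.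

This pair: a change of 0.4 kcal/mol in the difference, within the 0.9 kcal/mol that covers eight pairs in ten; in electronic energy as in free energy, the lower reaction energy belongs to the methylcarbamoyl member.

How often such an estimate holds was counted on some computed cases of the class; for further cases it may hold less often.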